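A: Start with the drawn reactant, `C[CH2:5][C:3](=O)[N:2]=[N+:9]=[N-:7]`. The carbonyl carbon C3 carries three things: its oxygen, the methylene carbon C5 of an ethyl group, and N2, the near end of the chain N2, N9, N7. N9 bears a formal positive charge and N7 a formal negative one.

B: Which bonds have to change on the way to the two products?

A: C5-N2 forms and C5-C3 breaks, so the ethyl group passes from carbon to nitrogen. N2-N9 breaks as well, so N9 and N7 leave as a separate nitrogen molecule. C3-N2 rises to a double bond, and N9-N7 to a triple bond. The product chain runs from C5 through N2 and C3 to the oxygen, and neither product carries a formal charge.

As drawn, from left to right, this step is a Curtius rearrangement.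

B: At which level was the geometry found?

A: The saddle point and the minima on both sides were optimised at B3LYP-D3(BJ)/def2-SVP in the gas phase. Each other level here is a single point on those geometries.

B: Then two questions stay open. How far does the barrier differ from level to level? And how far does the reaction energy differ?

A: One convention for what comes: energies are given in electronic energy at B3LYP-D3(BJ)/def2-SVP in the gas phase, unless something else is named, and a barrier is counted from the reactant at its lowest located minimum. Take the level that changes the basis set alone. Set against B3LYP-D3(BJ)/def2-SVP, B3LYP-D3(BJ)/6-31G(d)//B3LYP-D3(BJ)/def2-SVP lowers the barrier, counted from the reactant at its lowest located minimum, by 4.9 kcal/mol, both in electronic energy in the gas phase.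

B: And the two levels built on other functionals?

A: Set against B3LYP-D3(BJ)/def2-SVP, ωB97X-D/6-311+G(d,p)//B3LYP-D3(BJ)/def2-SVP lowers the barrier, counted from the reactant at its lowest located minimum, by 4.4 kcal/mol, both in electronic energy in the gas phase. Then, for the remaining level, set against B3LYP-D3(BJ)/def2-SVP, ωB97M-V/def2-TZVP//B3LYP-D3(BJ)/def2-SVP lowers the barrier, counted from the reactant at its lowest located minimum, by 8.6 kcal/mol, both in electronic energy in the gas phase.

B: Now the barriers themselves, in that same order, beginning at the level of the geometry.

A: The step starts from a 36.4 kcal/mol barrier in electronic energy above the reactant at its lowest located minimum at B3LYP-D3(BJ)/def2-SVP in the gas phase. Next stands a 31.5 kcal/mol barrier in electronic energy above the reactant at its lowest located minimum at B3LYP-D3(BJ)/6-31G(d)//B3LYP-D3(BJ)/def2-SVP in the gas phase. Then comes a 32.0 kcal/mol barrier in electronic energy above the reactant at its lowest located minimum at ωB97X-D/6-311+G(d,p)//B3LYP-D3(BJ)/def2-SVP in the gas phase. The series closes with a 27.8 kcal/mol barrier in electronic energy above the reactant at its lowest located minimum at ωB97M-V/def2-TZVP//B3LYP-D3(BJ)/def2-SVP in the gas phase.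

B: What about the two sides of the reaction, with the ethyl product and the nitrogen molecule apart from each other?

A: Again from the level of the geometry, the step has a reaction energy of -43.0 kcal/mol in electronic energy between the separate, relaxed molecules of the two sides at B3LYP-D3(BJ)/def2-SVP in the gas phase. Next stands a reaction energy of -43.9 kcal/mol in electronic energy between the separate, relaxed molecules of the two sides at B3LYP-D3(BJ)/6-31G(d)//B3LYP-D3(BJ)/def2-SVP in the gas phase. Then comes a reaction energy of -49.9 kcal/mol in electronic energy between the separate, relaxed molecules of the two sides at ωB97X-D/6-311+G(d,p)//B3LYP-D3(BJ)/def2-SVP in the gas phase. The series closes with a reaction energy of -51.8 kcal/mol in electronic energy between the separate, relaxed molecules of the two sides at ωB97M-V/def2-TZVP//B3LYP-D3(BJ)/def2-SVP in the gas phase.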